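On the left of `C[N+:1](C)([O-:7])[CH2:3]/[CH:5]=[CH:8]/CC#N>>C[N:1](C)[O:7][C@@H:8](CC#N)[CH:5]=[CH2:3]`, N1 carries two methyl groups, the oxygen O7 and the methylene carbon C3, and C3 is joined to the alkene carbon C5. The other alkene carbon, C8, carries one hydrogen and a methylene group that bears the cyano group. The step drawn here, read from left to right, is a [2,3]-Meisenheimer rearrangement of an allylic amine oxide. The reactant is a neutral molecule with formal charges on two neighbouring atoms, positive on N1 and negative on O7, and its alkene is drawn trans. The product is an alkoxyamine with no formal charge on any atom: N1 bears the two methyl groups and O7, and O7 is joined to C8. On the product side C8-O7 is a new bond, between the oxygen and the alkene carbon that was not attached to C3. C3-N1 is gone, which removes the link between the nitrogen and the methylene carbon. C5-C3 rises to a double bond and C8-C5 drops to a single bond, so C3 is now a terminal methylene of a vinyl group on C8. C8 in the product bears O7, C5, a hydrogen and the methylene group with the cyano group: four different groups, making C8 a stereocentre, drawn as a single configuration. All energies are electronic energies in the gas phase; both levels are run on one set of geometries, from B3LYP-D3(BJ)/def2-SVP; by reaction energy is meant the difference between the reactant and the product, each at its lowest located minimum. This step's reaction energy is -16.8 kcal/mol at B3LYP-D3(BJ)/def2-SVP and -14.0 kcal/mol at ωB97M-V/def2-TZVP; the shift is +2.8 kcal/mol. In this class, with 91 steps counted, the same change of level shifts the reaction energy by +3.3 kcal/mol in the median, by +1.3 kcal/mol to +4.1 kcal/mol in eight of ten; this step is not among those counted; it lies inside that span. On a further step of the class, its reaction energy at B3LYP-D3(BJ)/def2-SVP plus 3.3 kcal/mol stands for the one at ωB97M-V/def2-TZVP, usually to within 2.0 kcal/mol, as far as that span reaches from the median; such a margin covers the move from one level to the other and says nothing of the error left at the second; a margin of more than half the median (2.0 kcal/mol on 3.3 kcal/mol) leaves the sign of the shift settled in eight cases of ten and its size open between +1.3 kcal/mol and +4.1 kcal/mol: what carries over is which way, not how far. On this step: -16.8 kcal/mol plus 3.3 kcal/mol gives -13.5 kcal/mol; the value computed at ωB97M-V/def2-TZVP is -14.0 kcal/mol; the difference, 0.5 kcal/mol, is inside the margin; if the 3.3 kcal/mol is left out, the gap comes to 2.8 kcal/mol.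

How often such an estimate holds was counted on some computed cases of the class; for further cases it may hold less often.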